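`C[C:3]([CH-:5][N+:4](c1cccnc1)=[CH2:9])=[C:1](C)[CH3:6]>>C/[C:3](=[CH:5]/[N:4](c1cccnc1)[CH3:9])[C:1](C)=[CH2:6]`

`COC(=O)C[N+:4](=[CH2:9])[CH-:5][C:3](C)=[C:1](C)[CH3:6]>>COC(=O)C[N:4]([CH3:9])/[CH:5]=[C:3](/C)[C:1](C)=[CH2:6]`

The two reactions drawn here belong to one class: read from left to right, each is a [1,6] shift of hydrogen from a methyl group, cis to the dipole on the far carbon of the vinyl group, to the methylene end of a vinyl azomethine ylide, giving an N-methyl-1-aminodiene.

In the 3-pyridyl member and the (methoxycarbonyl)methyl member alike, the reacting chain runs C6, C1, C3, C5, N4, C9. C6 is a methyl group on C1, and C1 is double-bonded to C3. C3 carries a further methyl group and is joined to C5, a carbon with one hydrogen and a formal negative charge. C5 sits on N4, which has a formal positive charge and a double bond to C9, the methylene end. The hydrogen H6 moves from one end of the chain to the other: H6-C6 breaks and H6-C9 forms. In the same step C6-C1 rises to a double bond, C1-C3 drops to a single bond, C3-C5 rises to a double bond and N4-C9 drops to a single bond. The one change is the third group on N4: the 3-pyridyl member has a pyridine ring there, bonded through a ring carbon, and the (methoxycarbonyl)methyl member a methylene carrying a methyl ester. That group sits next to C9, the carbon that takes up H6, on an atom that keeps all its neighbours. Each product is a neutral diene with C6 as its terminal methylene, and N4, on C5, is an amine bearing a new methyl group, C9.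

Which barrier is the lower is said only for gaps over 1.0 kcal/mol; the energies in both media rest on the geometries optimised in the gas phase; the kind of energy and the level stay the same throughout: electronic energy, at B3LYP-D3(BJ)/def2-SVP; the zero of both barriers is the reactant at its lowest located minimum. In the gas phase the barrier is 2.3 kcal/mol for the 3-pyridyl member and 3.1 kcal/mol for the (methoxycarbonyl)methyl member; the gap, 0.8 kcal/mol, is too close to call. In a conductor-like polarizable continuum model of toluene one finds a barrier of 2.3 kcal/mol for the 3-pyridyl member and of 3.5 kcal/mol for the (methoxycarbonyl)methyl member; between the two lies a gap of 1.2 kcal/mol, the 3-pyridyl member being the lower. With the change of medium the 3-pyridyl member's barrier moves by 0.0 kcal/mol and the (methoxycarbonyl)methyl member's by +0.4 kcal/mol; the gap between the two, counted as the (methoxycarbonyl)methyl member's barrier less the 3-pyridyl member's, changes from +0.8 kcal/mol to +1.2 kcal/mol, by 0.4 kcal/mol. Over 80 counted pairs, made of 81 reactions of this class, a gap moves by 0.2 kcal/mol in the median where a barrier moves by 0.2 kcal/mol (sizes alone), and by 0.3 kcal/mol or less in eight pairs of ten; of the 42 pairs whose gap is called in the gas phase, the order in the conductor-like model of toluene is the same in 41, the reverse in none and too close to call in 1; this pair is among those counted. With a further pair of the class in view, what the gap is in the gas phase serves as the estimate in the conductor-like model of toluene, and eight of ten stay within 0.3 kcal/mol of that; a barrier by itself moves by 0.2 kcal/mol in the median, no further than a gap (0.2 kcal/mol); these numbers are on the change of medium alone, not on how true the continuum model is. With 0.4 kcal/mol, the move of this pair's gap lies beyond the allowance of 0.3 kcal/mol; and an order that cannot be called in the gas phase is called in the conductor-like model of toluene: the lower barrier is the 3-pyridyl member's.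

How often such an estimate holds was counted on some computed cases of the class; for further cases it may hold less often.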